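The chloro member: `O=c1o[cH:3][cH:7][cH:6][c:9]1Cl.CS[C:5]#[CH:4]>>CS[C:5]1=[CH:4][C@@H:3]2OC(=O)[C@@:9]1(Cl)[CH:6]=[CH:7]2`. The fluoro member: `O=c1o[cH:3][cH:7][cH:6][c:9]1F.CS[C:5]#[CH:4]>>CS[C:5]1=[CH:4][C@H:3]2OC(=O)[C@:9]1(F)[CH:6]=[CH:7]2`.

One class holds both reactions shown: taken from left to right as drawn, either one is a Diels-Alder reaction of a 2-pyrone with an alkyne.

One swap separates the two: the chloro member carries chlorine on C9 of the pyrone, and the fluoro member carries fluorine on that same atom. The left-hand side of each member holds that halogenated pyrone, a six-membered ring of the ring oxygen, the carbonyl carbon, C3, C7, C6 and C9, plus the terminal alkyne, with the methylthio group on C5 and hydrogen on C4. The right-hand side of each holds one bicyclic product: C3 and C9 are bridgeheads joined by three two-atom bridges, namely the ring oxygen with the carbonyl carbon, C4 with C5, and C7 with C6. New on the right are C9-C5 and C3-C4, in both members. No pair of bonded atoms comes apart. C9-C6 drops to a single bond, C7-C3 drops to a single bond, C6-C7 rises to a double bond, and C5-C4, triple on the left, is a double bond on the right. The halogen sits directly on an atom whose bonds change, on both sides: on the left C9 is a ring carbon, and on the right it is the bridgehead at one end of C9-C5.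

A difference of 1.0 kcal/mol or less is too close to call; above that, the lower reaction energy is the more negative or less positive one; at neither level is a structure relaxed again: reactants and products stand as optimised at B3LYP-D3(BJ)/def2-SVP; for both members the reaction energy is taken between the separate, relaxed molecules of the two sides, right-hand side less left-hand side; gas phase and electronic energy are common to the four reaction energies.

At M06-2X/def2-TZVP, -32.0 kcal/mol is computed as the reaction energy of the chloro member, -35.4 kcal/mol as that of the fluoro member, so that the fluoro member lies 3.4 kcal/mol lower.

The chloro member has a reaction energy of -37.4 kcal/mol at ωB97M-V/def2-TZVP, the fluoro member one of -40.3 kcal/mol: the fluoro member is lower in reaction energy by 2.9 kcal/mol.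

On paper, the fluoro member's reaction forwards and the chloro member's backwards add up to an exchange, whose energy is the fluoro member's reaction energy less the chloro member's.

Between M06-2X/def2-TZVP and ωB97M-V/def2-TZVP the shifts in reaction energy are -5.4 kcal/mol for the chloro member, -4.9 kcal/mol for the fluoro member; with its sign, the difference is -3.4 kcal/mol before and -2.9 kcal/mol after the change, 0.5 kcal/mol apart.

The count for this class covers 533 pairs built from 315 reactions: the median sizes are 4.8 kcal/mol for the shift of a reaction energy and 0.5 kcal/mol for the change of a difference; in eight pairs out of ten the change stays at 0.8 kcal/mol or less; a lower member is named at M06-2X/def2-TZVP in 421 pairs; at ωB97M-V/def2-TZVP that member stays lower in 389, gives way in none, and the call is too close in 32; this pair is part of that count.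

On a further pair from this class, take the difference at ωB97M-V/def2-TZVP to be its value at M06-2X/def2-TZVP: within 0.8 kcal/mol of that value eight times out of ten; the lower member stays the lower in 389 of 421 pairs that can be ranked; for a single reaction energy the median shift is 4.8 kcal/mol, two times the difference's 0.5 kcal/mol or more; whether either level is right in itself, these counts do not say.

The rule, applied to this pair, misses by 0.5 kcal/mol, within the 0.8 kcal/mol allowed; the fluoro member stays the lower member, at M06-2X/def2-TZVP and at ωB97M-V/def2-TZVP.

How often such an estimate holds was counted on some computed cases of the class; for further cases it may hold less often.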